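`[CH2:5]1[N:9](/[C:2](=[C:3]2\C([C@@]3(N(C2=O)[C@@H](C(C)(C)C)OC3)C(OCC)=O)=O)C)[CH2:4][CH2:6][N:7]([CH2:8]1)[CH:1]1CCCCC1`

Start at the ethyl ester, which you find on the carbon shared by both rings of the bicyclic core. Pass the tert-butyl group on the ring carbon between oxygen and nitrogen, then cross the core to C3, whose double bond leads out to C2. C2 carries a methyl group and N9. N9 belongs to the ring C4-C6-N7-C8-C5-N9, and N7 holds a cyclohexyl group through C1. That ring is the moving part. The step is a piperazine ring passing out of its chair. The chair is the one in which C1 on N7 is axial. The path starts from this chair, which need not be the lower one. A chair stands at the start and a boat-like form at the end. The source of both geometries and energies is a neural network potential named OrbMol v2.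

The forecaster first weighed the contrast between the ring's nitrogens: N9, tied through C2 to the carbonyls of the acceptor, looked almost flat, and that end of the ring seemed cheaper to pucker, although the substituent on C2 pressed on C4 and C5 and held N9 in place. N7 remained a pyramidal amine, and the forecaster judged the axial cyclohexyl group a strained start, with C1 and its hydrogens clashing with the axial hydrogens on C4 and C5. Leaving the chair, the forecaster reasoned, should release that strain as N7 moved toward a flagpole-like position and C1 swung outward into roomier space. From the usual cost for a simple ring, the forecaster subtracted this relief and some easing from the flat N9, while keeping the torsional strain about the carbon-nitrogen bonds at the saddle point. That reckoning gave a moderate barrier and a twist-boat only somewhat above the start. The ester, the tert-butyl group and the bicyclic core were taken as spectators.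

What does the climb cost? Numbers mean gas-phase electronic energy, measured from the starting form, unless said otherwise. The path needs a barrier of 5.9 kcal/mol in electronic energy. One starting conformer lies behind the barrier. The calculation also gives 6.8 kcal/mol as the free energy of activation at 298 K (Grimme's treatment of low modes). Counted from the start, the final form is 3.6 kcal/mol higher in electronic energy. In free energy at 298 K the end lies at 3.9 kcal/mol against the start. You can also read off a barrier of 2.3 kcal/mol in electronic energy for the way back. How far has the ring moved on its way up? The total pucker of the ring reads 0.61 Å at the top, against 0.55 Å in the chair and 0.74 Å in the boat-like form. And does N9 hold its shape? The angle sum at N9 reads 359° at the top, against about 360° in the chair and about 360° in the boat-like form. At the top the tilt about C2-N9, counted from flat, comes to about 10°. The potential approximates ωB97M-V with def2-TZVPD. How did the forecast fare? The guess of 8.0 kcal/mol for the barrier in electronic energy lay 2.1 kcal/mol too high. The forecast of 3.5 kcal/mol for end minus start in electronic energy turned out 0.1 kcal/mol too low. The other chair lies beyond this step and was not computed.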